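`C[C@:5]1(F)[CH:4]=[CH:6][C:9]1=O`

Which bonds have to be made and broken among C9, C5, C4 and C6 in `C[C@:5]1(F)[CH:4]=[CH:6][C:9]1=O>>C/[C:5](F)=[CH:4]\[CH:6]=[C:9]=O`? As drawn, from left to right, this step is an electrocyclic ring opening of a cyclobutenone to a vinylketene. On the left you have a four-membered ring of C5, C4, C6 and C9. What sits on it? C5 carries a methyl group and a fluorine, C9 carries the carbonyl oxygen, and C4 and C6 carry one hydrogen each. Now the bonds: C9-C5 breaks, and no bond forms between atoms that were apart. C9-C6 rises to a double bond, C4-C5 rises to a double bond, and C6-C4 drops to a single bond. And what does the drawing on the right add? Across C4-C5 you find the methyl group cis to C6 and the fluorine trans. Nothing was optimised in a solvent model: the gas-phase geometries are kept, and the energy in such a model is computed on them as they are; as its zero a barrier has the reactant at its lowest located minimum; the level is B3LYP-D3(BJ)/def2-SVP throughout, and the kind of energy is electronic. For this step the calculation gives a barrier of 24.6 kcal/mol in the gas phase and of 26.4 kcal/mol in a conductor-like polarizable continuum model of acetonitrile; that makes a shift of +1.8 kcal/mol. Among the steps counted for the class, 919 in all, the median of the shifts is +1.4 kcal/mol, and +0.4 kcal/mol to +2.1 kcal/mol is the span of eight in ten; this step, itself counted, lies within that span. Where a further step of this class comes in, to get the barrier in the conductor-like model of acetonitrile, add 1.4 kcal/mol to the one in the gas phase, plus or minus 1.0 kcal/mol, the farthest that the span runs from its median; that margin is on the change of medium alone; with 1.0 kcal/mol of margin on 1.4 kcal/mol, eight cases of ten share the sign of the shift, while its size runs from +0.4 kcal/mol to +2.1 kcal/mol. Worked through for this step, 24.6 kcal/mol plus 1.4 kcal/mol equals 26.0 kcal/mol; the calculation in the conductor-like model of acetonitrile gives 26.4 kcal/mol; the gap, 0.4 kcal/mol, lies inside the margin; with nothing added the gap would be 1.8 kcal/mol.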